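`C[C@@:5]1(C(F)(F)F)[CH2:6][C:9](=O)[O:2]1`

What barrier does the fragmentation of a four-membered ring into an alkene and carbon dioxide have when C5 bears a trifluoromethyl group, and what barrier when it bears a propyl group?

The two reactants are `C[C@@:5]1(C(F)(F)F)[CH2:6][C:9](=O)[O:2]1` and `CCC[C@@:5]1(C)[CH2:6][C:9](=O)[O:2]1`. Both are drawn with a four-membered ring. That ring is made of C5, C6, C9 and O2, with a carbonyl oxygen on C9, a methylene at C6 and a methyl group on C5. The one difference is the second group on C5: trifluoromethyl in the one molecule, propyl in the other. In the reaction C5-O2 breaks and C6-C9 breaks, while C6-C5 rises to a double bond in the alkene and O2-C9 rises to a double bond in carbon dioxide. The varied group sits directly on C5, an atom that loses a bond.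

The forecaster reasoned that C5-O2 would stretch ahead of C6-C9. It pictured positive charge building up on C5. The barrier should then depend on how well the groups on C5 bear that charge. The forecaster expected the methyl and propyl groups to support it through their bonds. A trifluoromethyl group on C5 would pull electron density away and should make that charge costly. The forecaster concluded that the propyl member would have the clearly lower barrier. It also guessed a size for that gap.

Unless something else is named, an energy here is an electronic energy at ωB97M-V/def2-TZVP on geometries from B3LYP-D3(BJ)/def2-SVP in the gas phase, and a barrier is counted from the reactant at its lowest located minimum. The blind forecast that the propyl member would have the lower barrier holds: the barrier in electronic energy above the reactant at its lowest located minimum at ωB97M-V/def2-TZVP//B3LYP-D3(BJ)/def2-SVP in the gas phase for the propyl member, 38.0 kcal/mol, is lower than that for the trifluoromethyl member, 45.3 kcal/mol. Concerning the size of the difference, the blind forecast of 6.0 kcal/mol for the gap by which the propyl member would lie below the other, both barriers taken in electronic energy above the reactant at its lowest located minimum at ωB97M-V/def2-TZVP//B3LYP-D3(BJ)/def2-SVP in the gas phase, came out 1.3 kcal/mol too small, which counts as a hit. Taken from one member to the other, the barrier in electronic energy above the reactant at its lowest located minimum at ωB97M-V/def2-TZVP//B3LYP-D3(BJ)/def2-SVP in the gas phase of the trifluoromethyl member lies 7.3 kcal/mol above that of the propyl member.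

The two transition states come next, one bond at a time. The changed group stands on C5. The bond to ask about now is C5-O2. Bond orders are Wiberg bond orders in the IAO basis, at B3LYP-D3(BJ)/def2-SVP. The share of its change in bond order that C5-O2 has made at the transition state of the propyl member, 81%, and that at the transition state of the trifluoromethyl member, 77%, are about the same. In distance, C5-O2 at the transition state of the trifluoromethyl member, 2.12 Å, is shorter than that bond at the transition state of the propyl member, 2.20 Å.

The other ring bond that breaks is C6-C9. For that bond, the share of its change in bond order that C6-C9 has made at the transition state of the trifluoromethyl member, 45%, is larger than that at the transition state of the propyl member, 38%. Measured in ångström, C6-C9 at the transition state of the trifluoromethyl member, 1.82 Å, is longer than that bond at the transition state of the propyl member, 1.76 Å.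

Inside each member the two breaking bonds can be set against each other. At the transition state of the trifluoromethyl member, C5-O2 is further along than C6-C9, and at the transition state of the propyl member, C6-C9 is less advanced than C5-O2. Along the path as a whole, the transition state of the trifluoromethyl member is late, and the transition state of the propyl member is central.

Where the step ends is the next question. At the end of the step, the reaction energy in electronic energy between the separate, relaxed molecules of the two sides at ωB97M-V/def2-TZVP//B3LYP-D3(BJ)/def2-SVP in the gas phase for the trifluoromethyl member, -8.2 kcal/mol, is lower than that for the propyl member, -5.1 kcal/mol. The geometry optimisation supplies its own pair of barriers, and the barrier in electronic energy above the reactant at its lowest located minimum at B3LYP-D3(BJ)/def2-SVP in the gas phase for the trifluoromethyl member, 40.0 kcal/mol, is higher than that for the propyl member, 33.5 kcal/mol.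

How does the C5-O2 distance at the transition state go with the barrier in this pair?

In this pair the lower barrier in electronic energy above the reactant at its lowest located minimum at ωB97M-V/def2-TZVP//B3LYP-D3(BJ)/def2-SVP in the gas phase goes with the longer C5-O2 distance at the transition state.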